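`O=[N+]([O-])c1cc([C:7](C(Cl)Cl)=[O:6])ccc1-n1cncn1.[FeH2:8]<-1<-2(<-[P:9](C)(C)CC[NH:5]2CC[P:3]1(C)C)<-[C-]#[O+]`

Start with the organic partner, an aryl ketone whose carbonyl carbon C7 is double-bonded to O6 and bonded to a dichloromethyl group and to a benzene ring. That benzene ring also bears a nitro group and, on the neighbouring carbon, a triazole ring attached through one of its nitrogens. In the drawing the ketone is bound to nothing on the metal and stands as its own molecule beside an iron complex built on Fe8. Here is the whole step: `O=[N+]([O-])c1cc([C:7](C(Cl)Cl)=[O:6])ccc1-n1cncn1.[FeH2:8]<-1<-2(<-[P:9](C)(C)CC[NH:5]2CC[P:3]1(C)C)<-[C-]#[O+]>>[FeH+:8]<-1<-2(<-[C-]#[O+])<-[P:9](C)(CC[NH:5]2CC[P:3]1(C)C)C.O=[N+]([O-])c1cc([C@@H:7](C(Cl)Cl)[O-:6])ccc1-n1cncn1`. The two drawn molecules lie together as a single complex at the start. The source of the geometries and energies is OrbMol v2, a neural network potential. The ligands of Fe8 at the start include carbon monoxide and an amine pincer with two dimethylphosphino arms. The pincer sits on Fe8 through P3, N5 and P9, and N5 carries H5. Fe8 also carries the hydrides H8a and H8b. At the end of the step as drawn, O6 carries a negative charge, Fe8 a positive one, and C7 has a defined configuration. As drawn, C7-H8b forms while Fe8-H8b breaks. As drawn, the step is a hydride transfer from iron to a carbonyl carbon, which gives an ion pair.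

The drawing leaves several matters open. How far has H8b moved between Fe8 and C7 at the saddle? Does H5 stay on N5, and does it reach O6 there? How long is O6-C7 at that point, and what do the other bonds on iron measure? Does H8b leave Fe8 altogether by the end? How high does the barrier lie, and how far down does the step go?

Take the shape first, point by point. No bond lengths are given for the start and the end, as too few were checked. The moving hydrogen comes next. Fe8-H8b is 1.65 Å at the saddle, and C7-H8b is 1.77 Å in the transition structure. Then look at the amine hydrogen and the ketone oxygen. O6···H5 is 1.92 Å at the saddle point, and N5-H5 is 1.02 Å at the saddle. O6-C7 reads 1.23 Å at the transition state, and Fe8-H8a is 1.54 Å in the transition structure. The phosphorus arms complete the picture around iron. Fe8-P3 reads 2.18 Å in the transition structure, and Fe8-P9 reads 2.19 Å at the transition state. The step ends at an ion pair, in which O6 is held by H5 on N5, and at the end H8b still bridges to Fe8, though the drawing shows no bond.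

Now the energies. OrbMol v2 aims to copy ωB97M-V/def2-TZVPD, and a small network taught at this level on like steps corrected the electronic energies. The complex was taken as a singlet throughout. The measure is gas-phase electronic energy, from the starting minimum. The step has a barrier of 2.7 kcal/mol. The barrier is counted from one conformer and arrangement of the partners, and a lower one may exist. The second minimum sits 9.1 kcal/mol below the first. The profile also holds a return barrier of 11.8 kcal/mol. In one direction, forward or back, the barrier lies near the method's error. Electronic energies contain no zero-point energy, and a hydrogen moves in this step. The earlier and later steps of the cycle were not calculated.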